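What sits on the reacting atoms of `C/C(Br)=[C:4]1/[CH2:1][C:6](=O)[O:3]1`? C4 is a ring carbon, and it carries a double bond out of the ring to a carbon that bears a bromine atom and a methyl group. C1 is a methylene group: it holds two hydrogens and stands between C4 and C6. C6 is a carbonyl carbon, with a doubly bonded oxygen beside its single bond to O3. O3 is the ring oxygen, joined to C6 on one side and to C4 on the other.

What ring do these atoms make? The reactant as drawn holds a four-membered ring. Going round it, one meets C4, C1, C6 and O3, and O3 closes back onto C4. The bromine atom and the methyl group stand outside this ring, one bond away from C4.

What is the change as drawn? The reaction is `C/C(Br)=[C:4]1/[CH2:1][C:6](=O)[O:3]1>>CC(Br)=[C:4]=[CH2:1].O=[C:6]=[O:3]`. As drawn, from left to right, this step is a loss of carbon dioxide from a 4-alkylidene beta-lactone to an allene.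

Which bonds break? Two bonds break, C1-C6 and O3-C4. Both are ring bonds, and they stand opposite each other in the ring. With both gone, the ring falls into two fragments: one holds C1 and C4, and the other holds C6 and O3. The drawing has no new bond between atoms that were apart in the reactant.

What does each fragment become? In the first, C1-C4 rises to a double bond. C4 is then the middle carbon of the allene `[CH2:1]=[C:4]=C(C)Br`, with the methylene group C1 at one end and the carbon bearing bromine and methyl at the other. In the second, C6-O3 rises to a double bond. C6 now stands between O3 and its carbonyl oxygen, and this fragment is carbon dioxide, `O=C=O`.

What stays as it was? The double bond from C4 to the carbon bearing bromine and methyl is drawn alike on both sides of the arrow. The carbonyl oxygen stays on C6, and the two hydrogens stay on C1.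

A bond's progress is the share made of its change in Wiberg bond order from end to end of the path; the energies, electronic, in the gas phase, at B3LYP-D3(BJ)/def2-SVP, count from the minimum at the reactant end of the path. 47.8 kcal/mol up to the saddle point, -3.0 kcal/mol from end to end of the path. The saddle point has C1-C6 at 1.81 Å (bond order 0.53) and O3-C4 at 2.15 Å (bond order 0.19).

The 60 steps of its class, computed alike, have a median of 61% for how far the two breaking bonds have come at the saddle point, and eight of ten lie between 60% and 63%; here it is 62% on the mean: this step lies at the upper edge of that span, within a point of its end. Halved at the median of their reaction energies, -3.3 kcal/mol, these steps show a median of 62% at the saddle points of the more downhill half and of 61% in the other half: within a point of each other: in this class the two halves do not part; this step is of the less downhill half. Three classes computed alike, in the order of their median reaction energies, each with that median and with the median of how far the bonds have come at its saddle points: an allylboration of an aldehyde, 88 steps: -35.9 kcal/mol, 38%; a hetero-Diels-Alder reaction of a heterodiene with an alkene, 153 steps: -28.7 kcal/mol, 36%; this step's class, 60 steps: -3.3 kcal/mol, 61%. In 0 of every 100 steps of this step's class the bond that stands in C1-C6's place is further along at the saddle point than the one in O3-C4's, in 97 the other way round; in 3 the two are level or no call can be made; in this step O3-C4 is the further along. Eight of ten or more of the steps of this step's class keep within 2 points of its median; allow for as much on a next step of the class.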